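A cyclopropyl group sits on the carbinol carbon of the alcohol, and a methyl group and a trifluoromethyl group sit on the carbonyl carbon of the ketone, in `C1CC1[CH2:9][OH:5].C[C:7](C(F)(F)F)=[O:4]>>C1CC1[CH:9]=[O:5].C[C@H:7](C(F)(F)F)[OH:4]`. The cyclopropyl group is a ring of three carbons. The step drawn here, read from left to right, is an uncatalysed transfer of two hydrogens from an alcohol to a carbonyl group.

On the alcohol `[OH:5][CH2:9]C1CC1`, C9 bears the cyclopropyl group, the oxygen O5 and two hydrogens, one of which is the named H9. O5 bears H5. On the ketone `C[C:7](=[O:4])C(F)(F)F`, C7 bears the methyl group and the trifluoromethyl group and is doubly bonded to O4. Neither C7 nor O4 carries a hydrogen as drawn. The two hydrogens that travel are therefore of different kinds: H9 is bound to carbon and H5 to oxygen. H9 passes from C9 to C7: the H9-C9 bond breaks and the H9-C7 bond forms. H5 passes from O5 to O4: the O5-H5 bond breaks and the H5-O4 bond forms. In the same step C9-O5 rises to a double bond and C7-O4 drops to a single bond. The cyclopropyl ring, the methyl group and the trifluoromethyl group appear unchanged on both sides of the arrow. Of the two products, `[O:5]=[CH:9]C1CC1` is an aldehyde whose carbon C9 keeps one hydrogen beside the cyclopropyl group. In `C[C@@H:7]([OH:4])C(F)(F)F`, C7 is a new stereocentre, drawn in one configuration, and holds the former H9 and a hydroxyl group made of O4 and the former H5.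

The geometries come from B3LYP-D3(BJ)/def2-SVP; the barriers, electronic energies in the gas phase, count from the separated molecules. Between B3LYP-D3(BJ)/def2-SVP and B3LYP-D3(BJ)/def2-TZVP this step's barrier moves by +6.1 kcal/mol: from 15.7 kcal/mol to 21.8 kcal/mol. That move has a median of +5.5 kcal/mol in its class (123 steps computed alike) and runs from +4.4 kcal/mol to +6.3 kcal/mol in eight of ten: this step lies inside that span. The barrier at B3LYP-D3(BJ)/def2-SVP with the class's median added came within 1.1 kcal/mol of the barrier at B3LYP-D3(BJ)/def2-TZVP in eight of ten or more of these steps: allow for as much on a next step of the class. This step's own sum, 21.2 kcal/mol, misses its barrier at B3LYP-D3(BJ)/def2-TZVP by 0.6 kcal/mol: within the allowance; with nothing added the two barriers lie 6.1 kcal/mol apart; this step is one of the 123 steps counted.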